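The case starts from one pair of structures: the nitrone `CC(C)(C)[N+:1](=[CH2:3])[O-:6]` and the terminal alkyne `N#CC[C:7]#[CH:5]`. The nitrone carries a tert-butyl group on N1, with C3 as its methylene end and O6 as its oxygen. In the alkyne, C5 bears the terminal hydrogen and C7 bears the cyanomethyl group. Two bonds form on either path, one to C3 and one to O6, and a five-membered ring closes. The paths differ in one respect: which alkyne carbon goes to which end of the nitrone.

On the substituted carbon at oxygen path, drawn as `CC(C)(C)[N+:1](=[CH2:3])[O-:6].N#CC[C:7]#[CH:5]>>CC(C)(C)[N:1]1[CH2:3][CH:5]=[C:7](CC#N)[O:6]1`, C3-C5 forms and O6-C7 forms, giving `CC(C)(C)N1CC=C(CC#N)O1`. On the substituted carbon at carbon path, drawn as `CC(C)(C)[N+:1](=[CH2:3])[O-:6].N#CC[C:7]#[CH:5]>>CC(C)(C)[N:1]1[CH2:3][C:7](CC#N)=[CH:5][O:6]1`, C3-C7 forms and O6-C5 forms, giving `CC(C)(C)[N:1]1[CH2:3][C:7](CC#N)=[CH:5][O:6]1`. C5 therefore meets C3 in one product and O6 in the other, and C7 takes the remaining partner in each. Where bond orders come in, bond orders are Wiberg bond orders in the IAO basis, at B3LYP-D3(BJ)/def2-SVP. On either path C3-N1 drops to a single bond, and the triple bond of the alkyne becomes the double bond of the ring.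

The drawings leave several questions open. How far has each new bond come at its transition state? How high does each barrier stand? Which pairing is favoured, and by what gap? Do the two products differ in energy as well?

Follow the pairing of C3 with C5 to its saddle point, where the reacting atoms form a ring of five atoms. The optimised structure has 2.19 Å for C3-C5 and 2.09 Å for O6-C7 at the transition state of the substituted carbon at oxygen path. In terms of bond order, C3-C5 has covered 34% of the way to its product bond order, and O6-C7 has covered 28% of the way to its product bond order.

The rival pairing of C3 with C7 also brings the reacting atoms into a ring of five atoms at its saddle point. Here the optimised structure has 2.17 Å for C3-C7 and 2.07 Å for O6-C5 at the transition state of the substituted carbon at carbon path. Bond orders add to this geometry: C3-C7 has covered 35% of the way to its product bond order, and O6-C5 has covered 31% of the way to its product bond order.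

With both structures in hand, the energies can be taken up. Unless something else is named, barriers are counted from the separated molecules and given in electronic energy, in the gas phase, at ωB97M-V/def2-TZVP//B3LYP-D3(BJ)/def2-SVP. Set side by side, from the substituted carbon at oxygen path to the substituted carbon at carbon path the barrier in electronic energy above the separated molecules at ωB97M-V/def2-TZVP//B3LYP-D3(BJ)/def2-SVP in the gas phase goes up by 1.5 kcal/mol, from 9.1 kcal/mol to 10.6 kcal/mol. On these two barriers the verdict reads as follows: the substituted carbon at oxygen path is favoured over the substituted carbon at carbon path, of the paths computed.

What, then, can be said of the two saddle points themselves? Their position along the reaction coordinate is the plainest point of comparison, and the calculation finds that the transition state is early in both paths. The next question concerns the balance between the two new bonds within the rival pairing. On this, the computed bond orders give a clear statement: C3-C7 and O6-C5 are about equally far along at the transition state of the substituted carbon at carbon path.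

The products differ in the place of the cyanomethyl group, which stands on the ring carbon bonded to O6 in one and on the ring carbon bonded to C3 in the other. What do the reaction energies say about this pair of rings? The reaction energy in electronic energy between the separate, relaxed molecules of the two sides at ωB97M-V/def2-TZVP//B3LYP-D3(BJ)/def2-SVP in the gas phase on the substituted carbon at carbon path, -52.3 kcal/mol, is higher than that on the substituted carbon at oxygen path, -54.0 kcal/mol.

One comparison remains, taken with the method that supplied the geometries. The barrier in electronic energy above the separated molecules at B3LYP-D3(BJ)/def2-SVP in the gas phase on the substituted carbon at oxygen path, 4.1 kcal/mol, is lower than that on the substituted carbon at carbon path, 5.3 kcal/mol.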